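Exam question: follow the step below along its path, from the reactant end to the product end, and state where its transition state lies and how high its barrier is.

The reaction as drawn is `CC[N+:8](=[CH2:1])[O-:3].FC(F)[C:2]#[CH:9]>>CC[N:8]1[CH2:1][CH:9]=[C:2](C(F)F)[O:3]1`. The step drawn here, read from left to right, is a 1,3-dipolar cycloaddition of a nitrone to an alkyne.

The answer begins at the reactant end, with two separate molecules. In the nitrone, the methylene carbon C1 is double-bonded to N8. N8 also carries the ethyl group and O3, and the drawing puts a formal positive charge on N8 and a formal negative charge on O3. In the alkyne, C2 and C9 are joined by a triple bond; C2 bears the difluoromethyl group and C9 bears a hydrogen. As drawn, no bond links the two molecules.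

Setting the right side of the reaction against the left, two bonds form: C1-C9 and O3-C2. The methylene carbon joins the alkyne carbon that bears the hydrogen, and the oxygen joins the alkyne carbon that bears the difluoromethyl group. C1-N8 is drawn double on the left and single on the right, and C9-C2 is drawn triple on the left and double on the right. N8, C1, C9, C2 and O3 make up a ring of five atoms in the drawn product, and that molecule carries no formal charges.

Two things are open: the place of the transition state on the path, and its height. The numbers rest on two conventions. Barriers are counted from the complex of the two partners; unless something else is named they are given in electronic energy, in the gas phase, at B3LYP-D3(BJ)/def2-SVP. The charges are IAO charges and the bond orders are of Wiberg's kind, in the IAO basis.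

The atoms to watch along the path are C1 with C9 and O3 with C2: once 1% of the stretch of the path in which the bonds change lies behind, the electronic energy at B3LYP-D3(BJ)/def2-SVP in the gas phase has come to 4.1 kcal/mol above the complex of the two partners; C1-C9 measures 2.70 Å (bond order 0.06), O3-C2 measures 2.48 Å (0.06).

Where does the transition state lie on the path? 41% of the stretch of the path in which the bonds change lies before the transition state. The two forming bonds have made 31% of their change in bond order at the transition state, on average: by that measure (under 40% early, over 60% late) it is early; where it lies on the way, in per cent of the stretch, is another measure.

How high is the barrier? The calculation finds a barrier of 11.9 kcal/mol in electronic energy above the complex of the two partners at B3LYP-D3(BJ)/def2-SVP in the gas phase. Beside it stands a barrier of 15.3 kcal/mol in electronic energy above the complex of the two partners at ωB97M-V/def2-TZVP//B3LYP-D3(BJ)/def2-SVP in the gas phase. Along the path the bonds change in one stage.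

Next come C1-C9 and O3-C2 once more: once 50% of the stretch of the path in which the bonds change lies behind, the electronic energy at B3LYP-D3(BJ)/def2-SVP in the gas phase has come to 10.7 kcal/mol above the complex of the two partners; C1-C9 measures 2.05 Å (bond order 0.50), O3-C2 measures 2.03 Å (0.41).

The point at 50% of that stretch is not the path's end: its energy stands 55.7 kcal/mol above the minimum at the product end of the path. The step has a reaction energy of -45.0 kcal/mol in electronic energy between the minima at the two ends of the path at B3LYP-D3(BJ)/def2-SVP in the gas phase.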